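Which bonds have to be made and broken in `C1CC1[C:9]#[N+:1][O-:8].O=C/[CH:2]=[CH:5]/Cl>>O=C[C@@H:2]1[C:9](C2CC2)=[N:1][O:8][C@H:5]1Cl`, and what barrier does the calculation give for this step?

The step drawn here, read from left to right, is a 1,3-dipolar cycloaddition of a nitrile oxide to an alkene.

Two bonds have to be made, C9-C2 and O8-C5, and as drawn no bond has to be broken outright. C9-N1 is a triple bond in the drawn reactant and a double bond in the drawn product, and C2-C5 drops to a single bond.

The first reactant, `[O-:8][N+:1]#[C:9]C1CC1`, is the nitrile oxide. C9 has no hydrogen: it carries a cyclopropyl group, a three-membered carbon ring, and its triple bond goes to N1. N1 bears the formal positive charge, and O8, bonded to N1, bears the formal negative charge.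

The second reactant, `O=C/[CH:2]=[CH:5]/Cl`, is an aldehyde whose alkene carbons are C2 and C5. C2 carries the formyl group and one hydrogen, while C5 carries chlorine and one hydrogen. The formyl group and the chlorine stand trans across C2-C5 as drawn.

The reaction joins C9 to the carbon with the formyl group and O8 to the carbon with the chlorine. At the saddle point the reacting atoms form a ring of five atoms, and the formyl group's carbonyl is s-trans to the reacting C2-C5 double bond.

The product, `O=C[C@@H:2]1[C:9](C2CC2)=[N:1][O:8][C@H:5]1Cl`, has a new ring that runs through C2, C9, N1, O8 and C5, and it carries no formal charges. C9 now bears C2 and the cyclopropyl group, C2 is a stereocentre with the formyl group, and C5 is a stereocentre with O8 and chlorine.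

Gas phase, electronic energies, barriers from the separated molecules; the geometries come from B3LYP-D3(BJ)/def2-SVP.

Between B3LYP/def2-SVP and B3LYP-D3(BJ)/def2-SVP this step's barrier moves by -7.6 kcal/mol: from 13.8 kcal/mol to 6.2 kcal/mol.

Its class, 1,453 steps computed alike, has a median of -7.7 kcal/mol for that change, with eight of ten from -9.1 kcal/mol to -6.3 kcal/mol: this step lies inside that span.

Add the class's median to a barrier at B3LYP/def2-SVP: in eight of ten or more of these steps the sum lay within 1.4 kcal/mol of the barrier at B3LYP-D3(BJ)/def2-SVP; on a next step of the class allow for as much.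

This step's own sum, 6.1 kcal/mol, misses its barrier at B3LYP-D3(BJ)/def2-SVP by 0.1 kcal/mol: within the allowance.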